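Start at the reactant end, with the two molecules as drawn on the left and all their bonds in place: `[CH2:2]=[NH+:4][CH2-:9].CO/[CH:3]=[CH:6]/C>>CO[C@H:3]1[CH2:9][NH:4][CH2:2][C@@H:6]1C`. One partner, `[CH2:2]=[NH+:4][CH2-:9]`, is a chain of three atoms, C2, N4 and C9. C2 is drawn double-bonded to N4, which carries a positive charge and one hydrogen, and C9 carries a negative charge. The other partner, `C/[CH:6]=[CH:3]/OC`, is an alkene with its double bond between C3 and C6. C3 bears the methoxy group and C6 bears the methyl group.

The step drawn here, read from left to right, is a 1,3-dipolar cycloaddition of an azomethine ylide to an alkene.

Reading across the arrow, two bonds form, C2-C6 and C9-C3. C2-N4 drops to a single bond, and C6-C3 drops to a single bond. The charges drawn on N4 and C9 are gone on the right. The product, `CO[C@H:3]1[CH2:9][NH:4][CH2:2][C@@H:6]1C`, is a ring of five atoms with N4 in it, C3 holding the methoxy group and C6 holding the methyl group. Each of those two carbons is a stereocentre as drawn. On this path the transition state is endo, with the methyl group as the reference group, and its reacting atoms form a ring of five atoms.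

The drawings leave the energies open. The level is B3LYP-D3(BJ)/def2-SVP in the gas phase, the energies are given in electronic energy and a barrier is counted from the complex of the two partners, unless something else is named. Charges are IAO charges and bond orders are Wiberg bond orders in the IAO basis.

How far apart do C2 and C6 stand, and C9 and C3, near the start of the stretch in which the bonds change? 1% into the stretch of the path in which the bonds change, the electronic energy at B3LYP-D3(BJ)/def2-SVP in the gas phase stands at 2.1 kcal/mol above the complex of the two partners; C2-C6 is 2.76 Å long (bond order 0.08), C9-C3 is 2.81 Å long (0.08).

The next place to watch these four carbons is the top of the climb. Where does the transition state lie? The transition state is reached at 31% of the stretch of the path in which the bonds change. At that spot, look at C2, C6, C9 and C3. 31% into the stretch of the path in which the bonds change, the electronic energy at B3LYP-D3(BJ)/def2-SVP in the gas phase stands at 5.2 kcal/mol above the complex of the two partners; C2-C6 is 2.37 Å long (bond order 0.28), C9-C3 is 2.54 Å long (0.25).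

How high is the climb from the complex of the two partners? The calculation gives a 5.2 kcal/mol barrier above the complex of the two partners, in electronic energy at B3LYP-D3(BJ)/def2-SVP in the gas phase. Beside it, the computed energies also hold a 6.4 kcal/mol barrier above the complex of the two partners, in electronic energy at ωB97M-V/def2-TZVP//B3LYP-D3(BJ)/def2-SVP in the gas phase.

Is this transition state early or late? Early or late is judged here by the bond orders: on average the two forming bonds have come 25% of their way at the transition state (early under 40%, late over 60%), which makes it early; the place on the way, in per cent of the stretch, is a second measure. Along the path the bonds change in one stage.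

Then look again at C2-C6 and C9-C3. 98% into the stretch of the path in which the bonds change, the electronic energy at B3LYP-D3(BJ)/def2-SVP in the gas phase stands at 48.0 kcal/mol below the complex of the two partners; C2-C6 is 1.60 Å long (bond order 0.96), C9-C3 is 1.79 Å long (0.88). The point at 98% of that stretch is not the path's end: its energy stands 10.1 kcal/mol above the minimum at the product end of the path. The step has a reaction energy that comes to -58.1 kcal/mol between the minima at the two ends of the path, in electronic energy at B3LYP-D3(BJ)/def2-SVP in the gas phase. With the geometries unchanged, a better level, ωB97M-V/def2-TZVP, gives this step a reaction energy of -67.0 kcal/mol.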